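What do we have on the board? `C[N+:1](=[CH2:2])[N-:6]C(=O)C(F)(F)F.CO[CH:8]=[CH2:7]>>CO[C@H:8]1[CH2:2][N:1](C)[N:6](C(=O)C(F)(F)F)[CH2:7]1` N1 carries a methyl group and a positive formal charge, and it is double-bonded to the methylene carbon C2. N6 is bonded to N1, carries a negative formal charge and bears the trifluoroacetyl group. On the alkene, C8 bears the methoxy group and C7 is a methylene end. Reading across the arrow, we see two bonds form, C2-C8 and N6-C7. C2-N1 drops to a single bond, and C8-C7 drops to a single bond. The drawn product holds a five-membered ring with its two nitrogen atoms adjacent.

The step drawn here, read from left to right, is a 1,3-dipolar cycloaddition of an azomethine imine to an alkene.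

The forecaster reasoned that the trifluoroacetyl group would pull electron density out of the dipole, and that the methoxy group would raise the donor orbital of the alkene. The forecaster concluded that this donor alkene meeting this acceptor dipole should decide the height of the barrier. For the reaction energy, the forecaster expected a downhill step, with two pi bonds traded for two sigma bonds. It thought the loss of delocalisation in the dipole would temper that release.

Before we put any energy on the board, we agree on one convention: unless the sentence names something else, read every energy as electronic energy at ωB97M-V/def2-TZVP on geometries from B3LYP-D3(BJ)/def2-SVP in the gas phase and every barrier as measured from the separated molecules. For our saddle point the calculation has a 17.8 kcal/mol barrier at ωB97M-V/def2-TZVP//B3LYP-D3(BJ)/def2-SVP in the gas phase, in electronic energy, above the separated molecules. Set against that height, the blind forecast of 13.0 kcal/mol for the barrier in electronic energy above the separated molecules at ωB97M-V/def2-TZVP//B3LYP-D3(BJ)/def2-SVP in the gas phase lies 4.8 kcal/mol under the calculated value.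

Now we walk through the kinds of energy at this same saddle point. Zero-point energy is the energy of vibration that every molecule keeps in its lowest vibrational state. With that term in, we come to an 18.9 kcal/mol barrier at ωB97M-V/def2-TZVP//B3LYP-D3(BJ)/def2-SVP in the gas phase, in electronic energy with zero-point energy, above the separated molecules. Enthalpy brings us to an 18.3 kcal/mol barrier at ωB97M-V/def2-TZVP//B3LYP-D3(BJ)/def2-SVP in the gas phase, in enthalpy, above the separated molecules. The harmonic treatment of free energy gives a 32.3 kcal/mol barrier at ωB97M-V/def2-TZVP//B3LYP-D3(BJ)/def2-SVP in the gas phase, in free energy (harmonic, 1 atm), above the separated molecules. On the molar standard state we write a 30.4 kcal/mol barrier at ωB97M-V/def2-TZVP//B3LYP-D3(BJ)/def2-SVP in the gas phase, in free energy (harmonic, 1 M), above the separated molecules. Grimme's treatment of the low modes gives a 32.6 kcal/mol barrier at ωB97M-V/def2-TZVP//B3LYP-D3(BJ)/def2-SVP in the gas phase, in free energy (low modes after Grimme, 1 atm), above the separated molecules. Its molar counterpart is a 30.7 kcal/mol barrier at ωB97M-V/def2-TZVP//B3LYP-D3(BJ)/def2-SVP in the gas phase, in free energy (low modes after Grimme, 1 M), above the separated molecules.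

From where do we count? The other candidate for a starting point is the complex of the two partners. There we find a 20.6 kcal/mol barrier at ωB97M-V/def2-TZVP//B3LYP-D3(BJ)/def2-SVP in the gas phase, in electronic energy, above the complex of the two partners. Beside it we write a 23.1 kcal/mol barrier at ωB97M-V/def2-TZVP//B3LYP-D3(BJ)/def2-SVP in the gas phase, in free energy (low modes after Grimme, 1 atm), above the complex of the two partners. Counted from the complex of the two partners the barrier in electronic energy at B3LYP-D3(BJ)/def2-SVP in the gas phase is 5.5 kcal/mol higher than counted from the separated molecules. One caution: in a basis of this size each partner borrows the other's basis functions once the two are close, which lowers the complex and the transition state by a few kcal/mol against the separated molecules (basis-set superposition).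

Where does the step lead? The calculation arrives at a -43.1 kcal/mol reaction energy at ωB97M-V/def2-TZVP//B3LYP-D3(BJ)/def2-SVP in the gas phase, in electronic energy, between the separate, relaxed molecules of the two sides. The blind forecast of -38.0 kcal/mol for the reaction energy in electronic energy between the separate, relaxed molecules of the two sides at ωB97M-V/def2-TZVP//B3LYP-D3(BJ)/def2-SVP in the gas phase lies 5.1 kcal/mol over the calculated value. We also note a -36.5 kcal/mol reaction energy at ωB97M-V/def2-TZVP//B3LYP-D3(BJ)/def2-SVP in the gas phase, in electronic energy, between the minima at the two ends of the path. Next comes a -32.9 kcal/mol reaction energy at B3LYP-D3(BJ)/def2-SVP in the gas phase, in electronic energy, between the minima at the two ends of the path.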